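Student: In this ring contraction, which bonds move when, and how high is the hill?

Let us begin with what the drawings show. The reactant is `N[C:4](C1C[CH2:6][C:5](O)([OH:1])C1)=[O:9]`, a five-membered carbon ring. C5 is a ring carbon that bears two hydroxyl groups, one of which is O1 with its hydrogen H1. C6 is the ring methylene group next to C5. A different ring carbon carries the primary amide group, whose carbonyl carbon is C4 and whose oxygen is O9. The product is `N[C:4]1([OH:9])C(C[C:5](O)=[O:1])C[CH2:6]1`, a four-membered carbon ring with a carboxylic acid group on a side chain. To get from one drawing to the other, C5-C6 breaks and C6-C4 forms. H1 changes its partner: O1-H1 breaks and O9-H1 forms. C5-O1 rises to a double bond, and C4-O9 drops to a single bond. At the transition state the reacting atoms form a ring of six atoms.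

What would one expect from the structures alone? A forecaster reasoned that C5, with its two hydroxyl groups, should make C5-C6 the weak point of the ring. The forecaster pictured C5 collapsing toward the acid while C6 would take on carbanion character. It reasoned that this cleavage should release the nucleophilic carbon, so that C5-C6 would change before C6-C4. The barrier was expected to be high, since the forecaster judged an uncatalysed heterolysis at an unstabilised methylene costly and the amide carbonyl a poor electrophile. The forecaster thought the step would run markedly uphill toward the smaller ring, and it expected a late transition state for that reason. It also expected all the bond changes to pass in one stage through one transition state.

Now we walk along the computed path. Two conventions come in front: the level is B3LYP-D3(BJ)/def2-SVP in the gas phase and the energies are given in electronic energy, unless something else is named; a barrier is counted from the minimum at the reactant end of the path. Also, the bond orders are of Wiberg's kind, in the IAO basis and the charges are IAO charges.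

Look at a point on the climb and ask where H1 sits and how long the two carbon-carbon contacts of C6 are. 25% into the stretch of the path in which the bonds change, the electronic energy at B3LYP-D3(BJ)/def2-SVP in the gas phase stands at 42.4 kcal/mol above the minimum at the reactant end of the path; C6-C4 is 2.57 Å long (bond order 0.02), O9-H1 is 1.51 Å long (0.17), C5-C6 is 2.16 Å long (0.69), O1-H1 is 1.01 Å long (0.69).

Where is the top? On the path's own scale, the transition state lies at 51% of the stretch of the path in which the bonds change. The position: the blind forecast that the transition state would be late does not hold: judged by how far the bond changes have come, the transition state is central. The height of that top is a 65.9 kcal/mol barrier in electronic energy above the minimum at the reactant end of the path at B3LYP-D3(BJ)/def2-SVP in the gas phase. A single-point energy on the same geometry yields a 73.4 kcal/mol barrier in electronic energy above the minimum at the reactant end of the path at ωB97M-V/def2-TZVP//B3LYP-D3(BJ)/def2-SVP in the gas phase. As for the height, the blind forecast of 50.0 kcal/mol for the barrier in electronic energy above the minimum at the reactant end of the path at B3LYP-D3(BJ)/def2-SVP in the gas phase came out 15.9 kcal/mol too low.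

Next, the sequence of the changes. For the proton and the new carbon-carbon bond, along the path O1-H1 changes before C6-C4. The proton's two bonds can be set side by side as well: along the path O1-H1 and O9-H1 change together. On the two carbon-carbon bonds, the blind forecast that C5-C6 would change before C6-C4 along the path has the numbers leaning in its favour: they put C5-C6 ahead, though not by enough on every measure for a firm call. The forecast that the path would run in one stage holds: along the path the bonds change in one stage.

Finally, go to the product end of the stretch and look again at the same four bonds, above all at the length of the closing ring bond and at where the energy stands. 99% into the stretch of the path in which the bonds change, the electronic energy at B3LYP-D3(BJ)/def2-SVP in the gas phase stands at 38.2 kcal/mol above the minimum at the reactant end of the path; C6-C4 is 1.74 Å long (bond order 0.87), O9-H1 is 0.97 Å long (0.75), C5-C6 is 2.79 Å long (0.01), O1-H1 is 1.63 Å long (0.12).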